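I start at the reacting atoms of `CCC[CH2:3][OH:1].C[C:6](c1ncco1)=[O:9]>>CCC[CH:3]=[O:1].C[C@H:6](c1ncco1)[OH:9]`. C3 carries a propyl chain, O1 and H3, and H1 sits on O1. C6 carries a methyl group, the oxazole ring and O9, drawn with a double bond. The ring joins C6 through its carbon between nitrogen and oxygen.

As drawn, from left to right, this step is an uncatalysed transfer of two hydrogens from an alcohol to a carbonyl group.

I commit to the changes. H3-C3 breaks and H3-C6 forms. O1-H1 breaks and H1-O9 forms. C3-O1 rises to a double bond and C6-O9 drops to a single bond.

How hard should that be? The forecaster pictured both hydrogens moving in one cyclic event. It reasoned that no metal or acid would be there to help. The forecaster reasoned that little charge separation would be available to stabilise the crossing. It expected the oxazole ring to make C6 a better hydride acceptor than a plain alkyl ketone.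

And the balance of the step? The forecaster reasoned that an aldehyde would be less stabilised than a ketone. It argued that the ketone's conjugation with the ring would be lost in the product alcohol. It concluded that the step would be uphill.

Now I need numbers. The setting, unless another is named: electronic energy, ωB97M-V/def2-TZVP//B3LYP-D3(BJ)/def2-SVP, the gas phase, with a barrier measured from the separated molecules. The step has a barrier that comes to 28.4 kcal/mol above the separated molecules, in electronic energy at ωB97M-V/def2-TZVP//B3LYP-D3(BJ)/def2-SVP in the gas phase. The blind forecast of 42.0 kcal/mol for the barrier in electronic energy above the separated molecules at ωB97M-V/def2-TZVP//B3LYP-D3(BJ)/def2-SVP in the gas phase proved 13.6 kcal/mol too high.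

Next I change the kind of energy and keep the same saddle point. With zero-point energy I get a barrier that comes to 25.2 kcal/mol above the separated molecules, in electronic energy with zero-point energy at ωB97M-V/def2-TZVP//B3LYP-D3(BJ)/def2-SVP in the gas phase. Enthalpy is next, and I note a barrier that comes to 24.5 kcal/mol above the separated molecules, in enthalpy at ωB97M-V/def2-TZVP//B3LYP-D3(BJ)/def2-SVP in the gas phase. Free energy with harmonic modes gives me a barrier that comes to 38.0 kcal/mol above the separated molecules, in free energy (harmonic, 1 atm) at ωB97M-V/def2-TZVP//B3LYP-D3(BJ)/def2-SVP in the gas phase. The low modes after Grimme take me to a barrier that comes to 39.0 kcal/mol above the separated molecules, in free energy (low modes after Grimme, 1 atm) at ωB97M-V/def2-TZVP//B3LYP-D3(BJ)/def2-SVP in the gas phase.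

The standard state of a free energy is the reference concentration assigned to each species, and for dissolved species it is the unit molar concentration in place of a gas pressure. In that state the harmonic treatment gives a barrier that comes to 36.1 kcal/mol above the separated molecules, in free energy (harmonic, 1 M) at ωB97M-V/def2-TZVP//B3LYP-D3(BJ)/def2-SVP in the gas phase. The low-mode treatment there gives a barrier that comes to 37.1 kcal/mol above the separated molecules, in free energy (low modes after Grimme, 1 M) at ωB97M-V/def2-TZVP//B3LYP-D3(BJ)/def2-SVP in the gas phase.

Now I hold the geometries fixed and vary the method. The barrier in electronic energy above the separated molecules in the gas phase, always with the saddle point and the minima on both sides as optimised at B3LYP-D3(BJ)/def2-SVP, comes to 20.3 kcal/mol at B3LYP-D3(BJ)/def2-SVP, 23.4 kcal/mol at B3LYP-D3(BJ)/6-31G(d), 21.9 kcal/mol at PBE0-D3(BJ)/def2-TZVP and 28.4 kcal/mol at ωB97M-V/def2-TZVP. I check the shifts one at a time, and with B3LYP-D3(BJ)/def2-SVP as the reference, B3LYP-D3(BJ)/6-31G(d)//B3LYP-D3(BJ)/def2-SVP gives a barrier, counted from the separated molecules, that is 3.1 kcal/mol higher, in electronic energy in the gas phase. Likewise, with B3LYP-D3(BJ)/def2-SVP as the reference, PBE0-D3(BJ)/def2-TZVP//B3LYP-D3(BJ)/def2-SVP gives a barrier, counted from the separated molecules, that is 1.6 kcal/mol higher, in electronic energy in the gas phase.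

Solvent comes last, through continuum models. I try them in turn: going from the gas phase to a conductor-like polarizable continuum model of acetonitrile at B3LYP-D3(BJ)/def2-SVP, in electronic energy, raises the barrier, counted from the separated molecules, by 2.3 kcal/mol. Next, going from the gas phase to the SMD (solvation model based on density) continuum model of acetonitrile at B3LYP-D3(BJ)/def2-SVP, in electronic energy, raises the barrier, counted from the separated molecules, by 1.7 kcal/mol. Then going from the gas phase to a conductor-like polarizable continuum model of toluene at B3LYP-D3(BJ)/def2-SVP, in electronic energy, raises the barrier, counted from the separated molecules, by 1.3 kcal/mol. Finally, going from the gas phase to the SMD (solvation model based on density) continuum model of toluene at B3LYP-D3(BJ)/def2-SVP, in electronic energy, raises the barrier, counted from the separated molecules, by 1.3 kcal/mol.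

Where does the step lead? The path ends with a 0.2 kcal/mol reaction energy between the minima at the two ends of the path, in electronic energy at ωB97M-V/def2-TZVP//B3LYP-D3(BJ)/def2-SVP in the gas phase. I also note a 1.2 kcal/mol reaction energy between the minima at the two ends of the path, in electronic energy at B3LYP-D3(BJ)/def2-SVP in the gas phase. I get a -0.1 kcal/mol reaction energy between the separate, relaxed molecules of the two sides, in electronic energy at ωB97M-V/def2-TZVP//B3LYP-D3(BJ)/def2-SVP in the gas phase. The blind forecast of 6.0 kcal/mol for the reaction energy in electronic energy between the separate, relaxed molecules of the two sides at ωB97M-V/def2-TZVP//B3LYP-D3(BJ)/def2-SVP in the gas phase proved 6.1 kcal/mol too high.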